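In `N#Cc1cccc([C:9]#[N+:7][N-:6][C:8](c2ccccc2)=[O:3])c1>>N#Cc1cccc(-[c:9]2[n:7][n:6][c:8](-c3ccccc3)[o:3]2)c1` the one bond that has to be made is C9-O3, and no bond has to be broken outright. As drawn, from left to right, this step is a ring closure of an N-acyl nitrile imine to a 1,3,4-oxadiazole.

The reactant holds the atoms of the step in an open chain that runs C9, N7, N6, C8, O3, and none of the five bears a hydrogen. C9 is a two-coordinate carbon, triply bonded to N7 and joined on its other side to a benzene ring; that ring carries a cyano group meta to C9. N7 bears a formal positive charge and N6 a formal negative charge, and the two cancel over the neutral molecule. N6 is singly bonded to C8, the carbon of a carbonyl group, whose other substituent is an unsubstituted phenyl group. O3 is the carbonyl oxygen and has C8 as its sole partner in the reactant. In the product, O3 is bonded to both C8 and C9, and the chain has become a five-membered ring holding one oxygen and two adjacent nitrogens, with no formal charge on any atom. The C9-N7 link, triple in the reactant, is a double bond in the product. C8-O3 drops to a single bond. N6-C8 rises to a double bond.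

Barriers are heights above the reactant at its lowest located minimum; no structure was relaxed in a solvent model: each such model acts on the gas-phase geometries as they are; the barriers told here are electronic energies, all at B3LYP-D3(BJ)/def2-SVP. The barrier of this step is 6.3 kcal/mol in the gas phase, 7.2 kcal/mol in a conductor-like polarizable continuum model of toluene, a shift of +0.9 kcal/mol with the change of medium. In the class as counted, 134 steps, the same change of medium shifts the barrier by +0.8 kcal/mol in the median, and by +0.3 kcal/mol to +1.0 kcal/mol in eight of ten; this step is one of the counted; it lies within that span. For a further step that belongs to this class, to get the barrier in the conductor-like model of toluene, add 0.8 kcal/mol to the one in the gas phase; the margin on that is 0.5 kcal/mol, the span's greatest distance from the median; the margin takes up the spread of the shift: how near a continuum model comes to a real solvent is another matter; with 0.5 kcal/mol of margin on 0.8 kcal/mol, eight cases of ten share the sign of the shift, while its size runs from +0.3 kcal/mol to +1.0 kcal/mol. Taking this step as the case, 6.3 kcal/mol plus 0.8 kcal/mol is 7.1 kcal/mol, while the conductor-like model of toluene gives 7.2 kcal/mol, and that leaves 0.1 kcal/mol, inside the margin; had nothing been added, 0.9 kcal/mol would lie between the two.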